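Only the drawn structures, the bonds that change, the level and the medium lay before the forecaster; no number of the calculation did. The reaction as drawn is `CC(C)/[CH:4]=[S+:6]/[O-:7].FC(F)(F)C(F)(F)[CH:2]=[CH2:9]>>CC(C)[C@H:4]1[S:6][O:7][CH2:9][C@@H:2]1C(F)(F)C(F)(F)F`. As drawn, from left to right, this step is a 1,3-dipolar cycloaddition of a sulfine (a thiocarbonyl oxide) to an alkene. Partner A is `CC(C)/[CH:4]=[S+:6]/[O-:7]`, which bears C4, S6 and O7, and partner B is `[CH2:9]=[CH:2]C(F)(F)C(F)(F)F`, which bears C2 and C9. In partner A, C4 carries an isopropyl group and a double bond to S6, and S6 carries O7; the formal charges are plus on sulfur and minus on oxygen. In partner B, C2 bears the pentafluoroethyl group and a double bond to the methylene end C9. The new bonds are C4-C2 and O7-C9, and in the product they close a ring of five atoms that holds C4, S6, O7, C9 and C2. C4-S6 and C2-C9 each drop to a single bond.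

The forecaster reasoned that the pentafluoroethyl group would pull electron density out of the alkene and that C9 would become its electrophilic carbon. It reasoned that O7 should be the nucleophilic end of the dipole. The forecaster expected O7-C9 to run further along than C4-C2 at the transition state. The forecaster expected C4-C2 to stay the longer distance because that bond would join two substituted carbons. The forecaster judged that both forming bonds would still be long at that point. The forecaster reasoned that an electron-poor alkene paired with a moderately nucleophilic dipole should help the reaction along. The forecaster assumed that a sulfine with no strong stabilisation either way would keep that help in check. The forecaster pictured a transition state that would be neither clearly early nor clearly late but central.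

What follows is electronic energy with zero-point energy at ωB97M-V/def2-TZVP on geometries from B3LYP-D3(BJ)/def2-SVP in the gas phase wherever nothing else is named, with each barrier counted from the separated molecules. Each partner brings its frontier orbitals to the encounter. Partner A has the HOMO of partner A at -6.6 eV at B3LYP-D3(BJ)/def2-SVP and the LUMO of partner A at -1.9 eV at B3LYP-D3(BJ)/def2-SVP. Partner B has the HOMO of partner B at -8.4 eV at B3LYP-D3(BJ)/def2-SVP and the LUMO of partner B at -1.0 eV at B3LYP-D3(BJ)/def2-SVP. The gap from the HOMO of partner A to the LUMO of partner B at B3LYP-D3(BJ)/def2-SVP, 5.6 eV, is smaller than the gap from the HOMO of partner B to the LUMO of partner A at B3LYP-D3(BJ)/def2-SVP, 6.5 eV. The two molecules meet at a saddle point with a single imaginary frequency of 424i cm-1. There the reacting atoms form a ring of five atoms, and the arrangement is exo. Along the path the bonds change in one stage. The climb to this saddle point comes out as a barrier of 20.1 kcal/mol in electronic energy with zero-point energy above the separated molecules at ωB97M-V/def2-TZVP//B3LYP-D3(BJ)/def2-SVP in the gas phase. The blind forecast of 20.0 kcal/mol for the barrier in electronic energy with zero-point energy above the separated molecules at ωB97M-V/def2-TZVP//B3LYP-D3(BJ)/def2-SVP in the gas phase lies 0.1 kcal/mol under the calculated value and counts as a hit. The step as a whole has a reaction energy in electronic energy with zero-point energy between the separate, relaxed molecules of the two sides at ωB97M-V/def2-TZVP//B3LYP-D3(BJ)/def2-SVP in the gas phase that comes to -32.1 kcal/mol.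

For the carbon-carbon contact, the optimised structure has a C4-C2 distance of 2.32 Å at the transition state. The forecast of 2.30 Å for C4-C2 is 0.02 Å shorter than the calculated value and counts as a hit. Turning to the carbon-oxygen contact, the same structure has an O7-C9 distance of 2.01 Å. The forecast of 2.02 Å for O7-C9 is 0.01 Å longer than the calculated value and counts as a hit. In the motion across the saddle point, C4-C2 makes up 46% of the stretching of the two forming bonds in the imaginary mode, and O7-C9 makes up 54% of the stretching of the two forming bonds in the imaginary mode. The product end of the path has a C4-C2 distance of 1.55 Å at the product end of the path and an O7-C9 distance of 1.41 Å.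

By bond order is meant the Wiberg bond order in the IAO basis, by charge the IAO charge, at B3LYP-D3(BJ)/def2-SVP. At the saddle point itself the forming bonds show C4-C2 with a bond order of 0.34 at the transition state and O7-C9 with a bond order of 0.40. The bonds within the partners show C4-S6 with a bond order of 1.35, C2-C9 with a bond order of 1.48 and S6-O7 with a bond order of 1.12. In terms of progress, C4-C2 has covered 35% of the way to its product bond order, and O7-C9 has covered 40% of the way to its product bond order. The two forming bonds have made 37% of their change in bond order on average. The blind forecast that the transition state would be central does not hold: the saddle point is early.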